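`CCOC(=O)c1cnc2ccc(-c3ccc(N)cc3)nc2c1[NH:6][C@@H:2]1[CH2:1][CH2:7][C@@H:4]([CH2:5]N(C)C)[CH2:8][CH2:3]1`

A: The part that moves is the saturated ring C3-C8-C4-C7-C1-C2, shown here in the whole molecule.

`CCOC(=O)c1cnc2ccc(-c3ccc(N)cc3)nc2c1[NH:6][C@@H:2]1[CH2:1][CH2:7][C@@H:4]([CH2:5]N(C)C)[CH2:8][CH2:3]1`

B: What is that ring doing?

A: The motion is a cyclohexane ring leaving its chair.

B: And what hangs on it?

A: C4 carries C5, a methylene bearing a dimethylamino group. C2, opposite C4 in the ring, carries N6, an amine nitrogen with its own hydrogen. N6 joins the ring to a fused aromatic core, which holds an ethyl ester on the neighbouring carbon and an aminophenyl group at its far end.

B: How do those groups stand?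

A: C5 on C4 is equatorial and N6 on C2 is equatorial in the starting chair.

B: Give me the blind forecast before any result.

A: The forecaster saw the ring start in its best arrangement, with both substituents equatorial across the ring from each other, and reasoned that leaving it releases no axial crowding, which puts the cost near that of plain cyclohexane: eclipsing at a half-chair-like crest, then a twist-boat partway up. It judged that a twist-boat can hold C5 and N6 roughly pseudo-equatorial, with neither in a flagpole position, which leaves only a small penalty over the parent ring. It took N6 as the bulkier partner, carrying the large fused aromatic system, yet it reckoned that the hydrogen on N6 keeps its contact with the neighbouring ester carbonyl, outside the ring and largely untouched by the motion. It suspected that ring hydrogens near C1 and C3 brush the aromatic face and that flattening around C2 tightens this contact, adding a little to the barrier. It treated the dimethylaminomethyl arm at C4 as flexible and remote, free to rotate away from strain and unable to fold back for any attraction, the trans geometry keeping it pointed outward. Its forecast put both the barrier and the twist-boat slightly above the values for the unsubstituted ring.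

B: Now the calculation. Gas phase and electronic energy hold throughout, and the start of the turn is the zero; a free energy is named as such. OrbMol v2, a neural network potential taught on ωB97M-V/def2-TZVPD results, gave the structures and energies; only one starting conformer was followed.

A: Where does the ring go?

B: From the chair the ring goes over to a twist-boat.

A: What does the crossing cost?

B: The path makes a climb of 10.8 kcal/mol in electronic energy to the saddle point. The same crest costs 11.2 kcal/mol as a free energy of activation (298 K, low modes after Grimme).

A: And the end point?

B: The second minimum sits 6.3 kcal/mol above the first in electronic energy. The free energy of the step comes to 6.7 kcal/mol. The twist-boat then faces a return barrier of 4.5 kcal/mol in electronic energy.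

A: How does the ring's pucker read along the path?

B: In the chair the ring's puckering amplitude is 0.58 Å, at the top of the barrier 0.61 Å, in the twist-boat 0.77 Å.

A: How did the forecast fare?

B: For the barrier the guess, 10.8 kcal/mol, equals what was computed. On end minus start the forecaster said 6.0 kcal/mol, which is 0.3 kcal/mol too low.

A: How far does this path run?

B: This is the first leg of a ring inversion; the way on to the other chair was not computed.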